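`C[CH:7](C)[C@H:9](N)[C@@H:3](O)[C:2](=O)O`

Start with the groups on the reactant. C9 carries the amino group, and its neighbour C3 carries the hydroxyl group. C3 is also bonded to C2, the carbon of the carboxyl group. C9 is also bonded to C7, the branching carbon of the isopropyl group, which bears two methyl groups. So the chain C2, C3, C9, C7 runs from the carboxyl carbon to the isopropyl carbon, with the amino and hydroxyl groups on the inner pair.

The reaction as drawn is `C[CH:7](C)[C@H:9](N)[C@@H:3](O)[C:2](=O)O>>N/[CH:9]=[CH:3]/O.C[CH:7](C)[C:2](=O)O`. One molecule goes in and two come out: on one side a chain in which the amino group and the hydroxyl group sit on the two ends of a carbon-carbon double bond, on the other an acid in which the carboxyl group stands on the isopropyl carbon. Reading the labels across the arrow gives the list of bonds. C7-C2 forms. C3-C2 breaks. C9-C7 breaks. C3-C9 rises to a double bond. At the transition state the reacting atoms form a ring of four atoms.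

What would one expect from these structures alone? The forecaster pictured C2, C3, C9 and C7 as a closed four-centre array. It reasoned that thermal four-centre processes of this type were electronically unfavourable. It concluded that polar groups could not repair that handicap in the barrier.

Which bond should move first? The forecaster argued that the hydroxyl group on C3 and the amino group on C9 would favour cleaving C3-C2 first. It expected C3 to acquire cationic character as C2 drifted away, and it expected the hydroxyl group to stabilise that character. C9-C7 should give way only once C2 had swung toward C7 and the new C7-C2 bond was closing. The forecaster concluded that C3-C2 would change earlier and C9-C7 later.

And where should the transition state sit? The forecaster judged that the overall step would be endothermic, and it expected a late transition state. The forecaster inferred from the staggered bond changes that the path would run in two stages.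

Now the path itself. In the calculation, barriers are counted from the minimum at the reactant end of the path; unless something else is named they are given in electronic energy, in the gas phase, at B3LYP-D3(BJ)/def2-SVP. Throughout, charges are IAO charges and bond orders are Wiberg bond orders in the IAO basis.

The bonds to read at each point are C7-C2, C3-C2 and C9-C7, each with its length and bond order. 2% into the stretch of the path in which the bonds change, the electronic energy at B3LYP-D3(BJ)/def2-SVP in the gas phase stands at 33.8 kcal/mol above the minimum at the reactant end of the path; C7-C2 is 2.49 Å long (bond order 0.02), C3-C2 is 1.51 Å long (0.94), C9-C7 is 1.90 Å long (0.83).

Where does the transition state lie? The transition state comes at 45% of the stretch of the path in which the bonds change. The atom to look at there is C2, shared by the forming bond and by one of the breaking bonds; C7 is shared by the forming bond and by the other. 45% into the stretch of the path in which the bonds change, the electronic energy at B3LYP-D3(BJ)/def2-SVP in the gas phase stands at 76.2 kcal/mol above the minimum at the reactant end of the path; C7-C2 is 1.98 Å long (bond order 0.53), C3-C2 is 1.55 Å long (0.85), C9-C7 is 2.51 Å long (0.17). At 45% of that stretch the path is not yet at its end: the energy there lies 63.5 kcal/mol above the minimum at the product end of the path. The step has a reaction energy in electronic energy between the minima at the two ends of the path at B3LYP-D3(BJ)/def2-SVP in the gas phase that comes to 12.7 kcal/mol.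

How high is the barrier? The step faces a 76.2 kcal/mol barrier in electronic energy above the minimum at the reactant end of the path at B3LYP-D3(BJ)/def2-SVP in the gas phase. Beside it stands an 80.1 kcal/mol barrier in electronic energy above the minimum at the reactant end of the path at ωB97M-V/def2-TZVP//B3LYP-D3(BJ)/def2-SVP in the gas phase. As for the height, the blind forecast of 62.0 kcal/mol for the barrier in electronic energy above the minimum at the reactant end of the path at B3LYP-D3(BJ)/def2-SVP in the gas phase was 14.2 kcal/mol too low.

Then the place of the saddle point on the path. The blind forecast that the transition state would be late does not hold: judged by how far the bond changes have come, the transition state is central.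

Do the bonds change together or one after the other? Start with the forming bond and the breaking bond at C2. Along the path C7-C2 changes before C3-C2. At the transition state, C3-C2 is less advanced than C7-C2.

Next come the two breaking bonds. At the transition state, C9-C7 is further along than C3-C2. C9-C7 is half changed at 29% of the stretch of the path in which the bonds change, and C3-C2 is half changed at 73% of that stretch. Concerning their sequence, the blind forecast that C3-C2 would change before C9-C7 along the path does not hold: along the path C3-C2 lags behind C9-C7. The forecast that the path would run in two stages does not hold: the path has a single stage.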